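Here is the step, and you start with the groups on the reacting atoms: `CO[C:1]1=[C:2](OC)[C@H:5](C(C)(C)C)[C:3]1=O>>CO[C:1](/[C:2](OC)=[CH:5]/C(C)(C)C)=[C:3]=O`. What sits where? C1 and C2 each carry a methoxy group, C3 is the carbonyl carbon, and C5 bears one hydrogen and a tert-butyl group. The ring of the reactant has four members. On the right-hand side that ring is gone. C3-C5 breaks, C3-C1 rises to a double bond, C2-C5 rises to a double bond, and C1-C2 drops to a single bond.

The step drawn here, read from left to right, is an electrocyclic ring opening of a cyclobutenone to a vinylketene.

So what do you want to know? How high is the barrier, and how far does that number differ from level to level? The saddle point and the minima on both sides were optimised at B3LYP-D3(BJ)/def2-SVP, and every other level you meet here is a single point on those geometries. The level is B3LYP-D3(BJ)/def2-SVP in the gas phase and the energies are given in electronic energy, unless something else is named; a barrier is counted from the reactant at its lowest located minimum.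

What does the saddle point cost on its own level? The calculation gives a barrier in electronic energy above the reactant at its lowest located minimum at B3LYP-D3(BJ)/def2-SVP in the gas phase that comes to 28.5 kcal/mol. For the whole step you have a reaction energy of 20.8 kcal/mol in electronic energy between the separate, relaxed molecules of the two sides at B3LYP-D3(BJ)/def2-SVP in the gas phase.

Which level comes next? Keep the basis set and leave out the dispersion term. This single point yields a barrier in electronic energy above the reactant at its lowest located minimum at B3LYP/def2-SVP//B3LYP-D3(BJ)/def2-SVP in the gas phase that comes to 28.9 kcal/mol. Its figure for the whole step is a reaction energy of 20.6 kcal/mol in electronic energy between the separate, relaxed molecules of the two sides at B3LYP/def2-SVP//B3LYP-D3(BJ)/def2-SVP in the gas phase. Going from B3LYP-D3(BJ)/def2-SVP to B3LYP/def2-SVP//B3LYP-D3(BJ)/def2-SVP, in electronic energy in the gas phase, moves the barrier, counted from the reactant at its lowest located minimum, by 0.4 kcal/mol, which counts as about the same.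

Now change both the functional and the basis set. Here the saddle point stands at a barrier in electronic energy above the reactant at its lowest located minimum at PBE0-D3(BJ)/def2-TZVP//B3LYP-D3(BJ)/def2-SVP in the gas phase that comes to 30.6 kcal/mol. The two sides of the step are separated by a reaction energy of 24.4 kcal/mol in electronic energy between the separate, relaxed molecules of the two sides at PBE0-D3(BJ)/def2-TZVP//B3LYP-D3(BJ)/def2-SVP in the gas phase. Going from B3LYP-D3(BJ)/def2-SVP to PBE0-D3(BJ)/def2-TZVP//B3LYP-D3(BJ)/def2-SVP, in electronic energy in the gas phase, raises the barrier, counted from the reactant at its lowest located minimum, by 2.1 kcal/mol.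

One more functional remains, on that same basis set. You read off a barrier in electronic energy above the reactant at its lowest located minimum at ωB97X-D/def2-TZVP//B3LYP-D3(BJ)/def2-SVP in the gas phase that comes to 33.0 kcal/mol. For the whole step there is a reaction energy of 24.0 kcal/mol in electronic energy between the separate, relaxed molecules of the two sides at ωB97X-D/def2-TZVP//B3LYP-D3(BJ)/def2-SVP in the gas phase. Going from B3LYP-D3(BJ)/def2-SVP to ωB97X-D/def2-TZVP//B3LYP-D3(BJ)/def2-SVP, in electronic energy in the gas phase, raises the barrier, counted from the reactant at its lowest located minimum, by 4.5 kcal/mol.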